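Look at the two partners before anything else, and start with what sits on the atoms that react. One partner, `C[c:3]1[n:2][n:4][cH:11][n:9][n:8]1`, is a six-membered ring of two carbons and four nitrogens. In it C3 carries a methyl group, C11 carries a hydrogen, and the two carbons are separated on one side by N2 and N4 and on the other by N8 and N9. The other partner, `[CH2:1]=[CH:7]Sc1ccccc1`, is an alkene: C1 is a bare methylene end, and C7 carries a hydrogen and a sulfur atom, which in turn carries a phenyl ring. Neither partner bears a formal charge. Now write the step out in full: `C[c:3]1[n:2][n:4][cH:11][n:9][n:8]1.c1ccc(S[CH:7]=[CH2:1])cc1>>C[C@:3]12[N:2]=[N:4][C@H:11]([N:9]=[N:8]1)[C@@H:7](Sc1ccccc1)[CH2:1]2`.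

Which carbon binds which? Read the labels: C3-C1 forms and C11-C7 forms. So the ring carbon with the methyl group binds the methylene end, and the ring carbon with the hydrogen binds the carbon with the sulfur. What becomes of the alkene? C1-C7 drops to a single bond. And the ring? C3-N2, C3-N8, N4-C11 and N9-C11 each drop to a single bond, and N2-N4 and N8-N9 each rise to a double bond.

Does anything leave? Nothing does: every atom of both partners stands in `C[C@:3]12[CH2:1][C@H:7](Sc3ccccc3)[C@H:11]([N:4]=[N:2]1)[N:9]=[N:8]2`. In that product C3 and C11 are bridgeheads, joined by three bridges of two atoms each: N2 and N4, N8 and N9, and C1 and C7. You can count three six-membered rings in this skeleton. C3 still carries the methyl group, C11 its hydrogen, and C7 the sulfur with its phenyl ring.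

How high is the pass between the two partners and that product?

Energies are electronic, at B3LYP-D3(BJ)/def2-SVP; the barrier is counted from the complex of the two partners; each number in a solvent rests on single points at the gas-phase geometries and is set against the gas phase; 0.5 kcal/mol or less counts as about the same. For this step the calculation finds a barrier of 17.6 kcal/mol in the gas phase. Acetonitrile lowers the barrier by 1.7 kcal/mol in the conductor-like model and lowers it by 1.0 kcal/mol in SMD. Toluene lowers the barrier by 0.9 kcal/mol in the conductor-like model and raises it by 0.4 kcal/mol in SMD: the second counts as about the same as in the gas phase. Acetonitrile leaves the barrier 0.8 kcal/mol below where toluene leaves it, both in the conductor-like model. Charges are IAO charges. As drawn, the labelled atoms are C1 and C7 of the alkene and C3, N2, N4, C11, N9 and N8 of the ring; at them C3-C1 and C11-C7 form, C1-C7, C3-N2, C3-N8, N4-C11 and N9-C11 drop to single bonds, and N2-N4 and N8-N9 rise to double bonds. The labelled atoms bear 0.11 e less charge, whatever its sign, at the transition state than at the reactant end of the path. In every 100 steps computed alike whose labelled atoms bear over 0.10 e less charge, signs aside, at the transition state, acetonitrile in the conductor-like model lowers the barrier in 31, raises it in 34 and leaves it about the same in 35: this step belongs to the 31 with the lower barrier; in SMD acetonitrile lowers this step's barrier.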